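The step is drawn as `C[C:6](=[O:4])[C:1](N)=[O:7].C=[CH:9][NH:8]C>>C=[CH:9][O:4][C:6]1(C)[O:7][C:1]1(N)[NH:8]C`. In the first reactant, C6 carries a methyl group and a double bond to O4, and it is joined directly to C1, which carries an amino group and a double bond to O7. Two carbon-oxygen double bonds therefore sit on adjacent carbons. In the second reactant, N8 carries a methyl group and a hydrogen, and its third bond goes to C9, the inner carbon of a vinyl group.

Reading across the arrow, N8-C9 breaks, while N8-C1 forms, C6-O7 forms and C9-O4 forms. C1-O7 drops to a single bond, and C6-O4 drops to a single bond. In the product the vinyl group stands on O4, the methylamino group stands on C1, and C1, C6 and O7 make up a ring of three atoms.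

At the saddle point the reacting atoms form a ring of six atoms. That saddle point and the minima on both sides were optimised at B3LYP-D3(BJ)/def2-SVP; each other level in this discussion is a single point on those geometries.

How high is the barrier to this reorganisation? How far does the number differ from level to level, and what does the dispersion term contribute? For the answers, the level is B3LYP-D3(BJ)/def2-SVP in the gas phase and the energies are given in electronic energy, unless something else is named; a barrier is counted from the separated molecules.

The dispersion term comes first. In the calculation, at B3LYP-D3(BJ)/def2-SVP, in electronic energy, the D3(BJ) dispersion term lowers the barrier, counted from the separated molecules, by 6.3 kcal/mol.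

Two further single points remain, and each is taken here from the geometry's own level. For the first of them, the calculation finds that in electronic energy in the gas phase, the change from B3LYP-D3(BJ)/def2-SVP to M06-2X/def2-TZVP//B3LYP-D3(BJ)/def2-SVP lowers the barrier, counted from the separated molecules, by 3.6 kcal/mol. For the second, the computed result is that in electronic energy in the gas phase, the change from B3LYP-D3(BJ)/def2-SVP to ωB97M-V/def2-TZVP//B3LYP-D3(BJ)/def2-SVP lowers the barrier, counted from the separated molecules, by 3.3 kcal/mol.

What remains is the height of the barrier itself, level by level, for this one saddle point. In the calculation, the barrier in electronic energy above the separated molecules in the gas phase, always with the saddle point and the minima on both sides as optimised at B3LYP-D3(BJ)/def2-SVP, comes to 76.5 kcal/mol at B3LYP-D3(BJ)/def2-SVP, 82.9 kcal/mol at B3LYP/def2-SVP, 72.9 kcal/mol at M06-2X/def2-TZVP and 73.2 kcal/mol at ωB97M-V/def2-TZVP.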